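`C[Si](C)(C)[N:6]=[N+:5]=[N-:3].N#C[C:4](C#N)=[CH2:8]>>C[Si](C)(C)[N:6]1[N:5]=[N:3][CH2:8][C:4]1(C#N)C#N`

`Fc1ccc([N:6]=[N+:5]=[N-:3])cc1.N#C[C:4](C#N)=[CH2:8]>>N#C[C:4]1(C#N)[N:6](c2ccc(F)cc2)[N:5]=[N:3][CH2:8]1`

The pair shown is made of two reactions of a single class: from left to right as drawn, a 1,3-dipolar cycloaddition of an azide to an alkene each time.

The trimethylsilyl member and the 4-fluorophenyl member have the same alkene on their left-hand sides, `[CH2:8]=[C:4](C#N)C#N`, in which C4 carries two cyano groups and C8 is a methylene end. Beside it stands in each case an azide, a chain of three nitrogen atoms: N6 bears the substituent, N5 in the middle has a formal positive charge, and N3 at the free end has a formal negative charge. The right-hand side of each member is a single molecule with a ring of five atoms, running N6, N5, N3, C8, C4 and back to N6.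

This ring contains two bonds absent from the left-hand side: N6-C4 and N3-C8. No drawn bond breaks. C4-C8 drops to a single bond, as does N6-N5, and the formal charges on N5 and N3 are gone.

The one group changed from one member to the other is the substituent on N6: a trimethylsilyl group, attached through silicon, or a 4-fluorophenyl group, attached through a ring carbon, with the fluorine on the ring position opposite that carbon. On the left-hand side this group stands directly on N6, an atom whose bonds change. On the right-hand side it stands on the same atom, which is now a ring member bonded to N5 and C4.

The same structures, those optimised at B3LYP-D3(BJ)/def2-SVP, are used at both levels; right-hand side less left-hand side, taken between the separate, relaxed molecules of the two sides: that is either member's reaction energy; gas phase and electronic energy are common to the four reaction energies; which member has the lower, that is the more negative, reaction energy is said only for differences above 1.0 kcal/mol.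

The trimethylsilyl member's reaction energy at B3LYP/def2-SVP amounts to -5.8 kcal/mol, the 4-fluorophenyl member's to -7.8 kcal/mol; the difference comes to 2.0 kcal/mol, and the lower value belongs to the 4-fluorophenyl member.

The trimethylsilyl member has a reaction energy of -15.4 kcal/mol at B3LYP-D3(BJ)/def2-SVP, the 4-fluorophenyl member one of -16.1 kcal/mol: a difference of 0.7 kcal/mol, too close to call.

The difference, the 4-fluorophenyl member's reaction energy less the trimethylsilyl member's, is itself a reaction energy: that of a formal exchange, the 4-fluorophenyl member's reaction run forwards and the trimethylsilyl member's run backwards.

The shifts from B3LYP/def2-SVP to B3LYP-D3(BJ)/def2-SVP are -9.6 kcal/mol (the trimethylsilyl member) and -8.3 kcal/mol (the 4-fluorophenyl member); with its sign, the difference is -2.0 kcal/mol before and -0.7 kcal/mol after the change, 1.3 kcal/mol apart.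

Within the class (490 counted pairs from 505 reactions), by size, reaction energies shift by 7.2 kcal/mol in the median and differences change by 0.7 kcal/mol; eight in ten differences change by no more than 1.2 kcal/mol; 353 pairs can be ranked at B3LYP/def2-SVP, and at B3LYP-D3(BJ)/def2-SVP the ranking is unchanged in 310, reversed in none and lost, as too close, in 43; this pair was itself counted.

Looking ahead to the next pair of this class, no correction is applied: the difference at B3LYP/def2-SVP is taken over at B3LYP-D3(BJ)/def2-SVP, and eight times out of ten that misses by 1.2 kcal/mol or less; in 310 of the 353 ranked pairs the lower member stays the same; single reaction energies are shifted at least twice as much, 7.2 kcal/mol against 0.7 kcal/mol in the median; the counts compare one setting with the other and give no verdict on either level.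

In this pair the difference changes by 1.3 kcal/mol, outside the rule's 1.2 kcal/mol; and a ranking is possible at B3LYP/def2-SVP (the 4-fluorophenyl member lower) but not at B3LYP-D3(BJ)/def2-SVP.

How often such an estimate holds was counted on some computed cases of the class; for further cases it may hold less often.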